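A: The forecaster could see the structures, the bonds that change, the level and the medium. It could see no number of the calculation. With the reacting atoms labelled, the step is `NC(=O)[C:6](CCCC/[CH:1]=[CH:2]/[CH:3]=[CH2:7])=[CH2:5]>>NC(=O)[C@:6]12CCCC[C@H:1]1[CH:2]=[CH:3][CH2:7][CH2:5]2`.

B: Read the drawing for me. Which atoms carry what?

A: C1, C2, C3 and C7 make up a conjugated chain, with C7 as its methylene end. Four methylene groups link C1 to C6. C6 bears the amide group and is double-bonded to the terminal carbon C5.

B: And what changes?

A: Two bonds form, C7-C5 and C1-C6. C5-C6 drops to a single bond. C7-C3 and C2-C1 each drop to a single bond as well, and C3-C2 rises to a double bond.

A: The step drawn here, read from left to right, is an intramolecular Diels-Alder reaction.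

B: What did the forecaster make of the two new bonds?

A: The forecaster reasoned that the amide group would polarize the double bond between C5 and C6 and leave C5 as the electron-poor end. It expected C7 to approach C5 closely. C6 should become a quaternary centre carrying both the amide group and the tether, so its new bond to C1 should stay noticeably longer.

B: And the barrier?

A: The forecaster thought the four-carbon tether long enough to close the ring at small cost. It reasoned that a dienophile of this kind would react sluggishly. The diene would have to adopt its s-cis shape and the tether would have to fold, and the forecaster expected both to cost entropy and conformational energy. The forecaster inferred a single figure for the barrier from these costs.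

B: Where on the path did it put the saddle point?

A: The forecaster reasoned that both bonds would be partly formed and that the product would lie strongly downhill. It concluded that the transition state would be central.

B: Over to the calculation, then. Is there an intermediate on the path?

A: Along the path the bonds change in one stage. At the saddle point the ring fusion is cis and the carbonyl group on C6 is s-trans.

B: What distance separates C7 and C5 there?

A: The optimised structure has C7-C5 at 2.15 Å at the transition state. The forecast of 2.15 Å for C7-C5 is exactly the calculated value and counts as a hit.

B: And C1 and C6?

A: Here the calculation has C1-C6 at 2.50 Å. The forecast of 2.40 Å for C1-C6 is 0.10 Å shorter than the calculated value and counts as a hit.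

B: What do those two distances become in the product?

A: The path ends with C7-C5 at 1.54 Å at the product end of the path and C1-C6 at 1.59 Å.

B: How far have the bonds come at the saddle point?

A: To answer in bond orders: by bond order is meant the Wiberg bond order in the IAO basis, by charge the IAO charge, at B3LYP-D3(BJ)/def2-SVP. The two new bonds show a C7-C5 bond order of 0.42 at the transition state and a C1-C6 bond order of 0.24.

B: What of the bonds drawn double in the reactant?

A: They stand at a C7-C3 bond order of 1.48 at the transition state, a C2-C1 bond order of 1.54 and a C5-C6 bond order of 1.47. The bond between them in the diene stands at a C3-C2 bond order of 1.35.

B: Put the new bonds on a scale from reactant to product.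

A: C7-C5 has made 42% of its change in bond order, and C1-C6 has made 25% of its change in bond order. On average the two forming bonds stand at 33% of their change in bond order, with a synchronicity of 0.75 at the transition state. The blind forecast that the transition state would be central does not hold: the saddle point is early.

B: That leaves the energies. Where does the step end?

A: Barriers are counted from the minimum at the reactant end of the path; unless something else is named they are given in free energy (harmonic, 1 M), in the gas phase, at ωB97M-V/def2-TZVP//B3LYP-D3(BJ)/def2-SVP. The whole step comes to a reaction energy of -30.9 kcal/mol in free energy (harmonic, 1 M) between the minima at the two ends of the path at ωB97M-V/def2-TZVP//B3LYP-D3(BJ)/def2-SVP in the gas phase.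

B: And how high is the climb, level by level?

A: On the geometries optimised at B3LYP-D3(BJ)/def2-SVP, the saddle point's and those of the minima on both sides, the barrier in free energy (harmonic, 1 M) above the minimum at the reactant end of the path in the gas phase comes to 22.3 kcal/mol at B3LYP-D3(BJ)/def2-SVP, 26.1 kcal/mol at B3LYP/6-31G(d), 21.7 kcal/mol at B3LYP-D3(BJ)/6-31G(d), 28.0 kcal/mol at ωB97X-D/6-311+G(d,p) and 27.7 kcal/mol at ωB97M-V/def2-TZVP. The blind forecast of 27.0 kcal/mol for the barrier in free energy (harmonic, 1 M) above the minimum at the reactant end of the path at ωB97M-V/def2-TZVP//B3LYP-D3(BJ)/def2-SVP in the gas phase lies 0.7 kcal/mol under the calculated value and counts as a hit.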